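`Fc1cc(F)c[n:5]c1.[CH2:7]1[O:8][O:4]1`

The reacting nitrogen, N5, is a ring atom of a pyridine and carries no substituent of its own; each ring carbon bonded to it bears hydrogen, and fluorine stands on the next ring carbon along on either side, meta to N5. In the partner, O8 sits in a three-membered ring with O4 and the methylene carbon C7, and it is bonded to both. The reaction as drawn is `Fc1cc(F)c[n:5]c1.[CH2:7]1[O:8][O:4]1>>Fc1cc(F)c[n+:5]([O-:8])c1.[CH2:7]=[O:4]`. As drawn, from left to right, this step is an oxidation of a pyridine at nitrogen to its N-oxide by a dioxirane. Read from the drawing, N5-O8 forms, O8-O4 breaks and O8-C7 breaks, while O4-C7 rises to a double bond.

From these structures one would expect the lone pair of N5 to attack O8 along the axis of the oxygen-oxygen bond. The forecaster reasoned that the two fluorine atoms would weaken N5 as a nucleophile. It judged oxygen transfer from a dioxirane to a nitrogen lone pair to be facile all the same. The forecaster expected a barrier that balances these two points. The forecaster pictured the nucleophilic attack as the event that would define the transition state. N5-O8 should change before O8-C7, which would break only once negative charge had gathered on O4. The path should then run in two stages, with N5-O8 forming and O8-O4 cleaving in the first and O8-C7 cleaving in the second. The forecaster reasoned that a strongly downhill step should reach its transition state while it still resembles the reactants, and it expected that transition state to be early.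

Now to the calculation. Unless the sentence names something else, read every energy as electronic energy at B3LYP-D3(BJ)/def2-SVP in the gas phase and every barrier as measured from the complex of the two partners. Bond orders are Wiberg bond orders in the IAO basis and charges are IAO charges.

The atoms to watch on the climb are N5, O8 and O4, with C7 beside them. Once 25% of the stretch of the path in which the bonds change lies behind, the electronic energy at B3LYP-D3(BJ)/def2-SVP in the gas phase has come to 16.9 kcal/mol above the complex of the two partners; N5-O8 measures 1.92 Å (bond order 0.30), O8-O4 measures 1.79 Å (0.64), O8-C7 measures 1.40 Å (0.92).

Where does the transition state lie? The transition state is reached at 41% of the stretch of the path in which the bonds change. For the height of that saddle point the calculation has a barrier that comes to 28.6 kcal/mol above the complex of the two partners, in electronic energy at ωB97M-V/def2-TZVP//B3LYP-D3(BJ)/def2-SVP in the gas phase. The path's own profile has a barrier that comes to 20.2 kcal/mol above the complex of the two partners, in electronic energy at B3LYP-D3(BJ)/def2-SVP in the gas phase. The blind forecast of 15.0 kcal/mol for the barrier in electronic energy above the complex of the two partners at B3LYP-D3(BJ)/def2-SVP in the gas phase turned out 5.2 kcal/mol too low. The blind forecast that the transition state would be early holds: judged by how far the bond changes have come at the transition state, 38% on average (under 40% early, over 60% late), the transition state is early; the per cent of the stretch says where it lies on the way, which is another measure.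

Do the bonds change together or one after the other? Along the path O8-C7 lags behind O8-O4. As for N5-O8 and O8-C7, the blind forecast that N5-O8 would change before O8-C7 along the path has the numbers leaning in its favour: they put N5-O8 ahead, though not by enough on every measure for a firm call. On the shape of the path, the forecast that the path would run in two stages does not hold: the path has a single stage.

On the descent the bond to read is O8-C7. Once 50% of the stretch of the path in which the bonds change lies behind, the electronic energy at B3LYP-D3(BJ)/def2-SVP in the gas phase has come to 17.7 kcal/mol above the complex of the two partners; N5-O8 measures 1.62 Å (bond order 0.74), O8-O4 measures 2.07 Å (0.27), O8-C7 measures 1.55 Å (0.67). The point at 50% of that stretch is not the path's end: its energy stands 52.9 kcal/mol above the minimum at the product end of the path. The step as a whole has a -35.2 kcal/mol reaction energy between the minima at the two ends of the path, in electronic energy at B3LYP-D3(BJ)/def2-SVP in the gas phase. This step's reaction energy is better taken from ωB97M-V/def2-TZVP, which on the same geometries gives -27.3 kcal/mol.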